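Start with what is on the paper. Both reactions take the same alkene, `[CH2:8]=[CH:2]c1cccnc1`, and add a nitrile oxide across its vinyl group. One nitrile oxide is `N#Cc1ccc([C:3]#[N+:5][O-:1])cc1`, the other `C[C:3]#[N+:5][O-:1]`. In both, C3 is the carbon of the nitrile oxide, N5 its nitrogen and O1 its oxygen. On the alkene, C2 carries the pyridine ring and C8 is the methylene end. C3-C8 and O1-C2 are the two new bonds, C8-C2 drops to a single bond, C3-N5 drops from a triple to a double bond, and the atoms C3, N5, O1, C2 and C8 end up in a five-membered ring, as drawn in `N#Cc1ccc([C:3]2=[N:5][O:1][C@H:2](c3cccnc3)[CH2:8]2)cc1` and `C[C:3]1=[N:5][O:1][C@H:2](c2cccnc2)[CH2:8]1`. The one change is the group on C3: a 4-cyanophenyl group in one member, a methyl group in the other. That group sits directly on an atom that gains a bond, and the rest of the two reactions is identical.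

The forecaster reasoned that a small saturated group such as methyl would cost little when the dipole bends out of line at the transition state. It expected the 4-cyanophenyl ring to lose part of its conjugation with the dipole in that bend, and that loss should add to the distortion cost. It thought the electron-poor ring would bring an orbital benefit, but it judged that the alkene partner was too weak a donor for the benefit to outweigh the penalty. The forecaster concluded that the methyl member would have the lower barrier and that the cyano group would narrow the gap.

Barriers are counted from the separated molecules; unless something else is named they are given in electronic energy, in the gas phase, at ωB97M-V/def2-TZVP//B3LYP-D3(BJ)/def2-SVP. The blind forecast that the methyl member would have the lower barrier does not hold: the barrier in electronic energy above the separated molecules at ωB97M-V/def2-TZVP//B3LYP-D3(BJ)/def2-SVP in the gas phase for the 4-cyanophenyl member, 11.8 kcal/mol, is lower than that for the methyl member, 12.9 kcal/mol. As for the size of the gap, the blind forecast of 1.5 kcal/mol for the gap by which the methyl member would lie below the other, both barriers taken in electronic energy above the separated molecules at ωB97M-V/def2-TZVP//B3LYP-D3(BJ)/def2-SVP in the gas phase, came out 2.6 kcal/mol too large. Between the two members, the barrier in electronic energy above the separated molecules at ωB97M-V/def2-TZVP//B3LYP-D3(BJ)/def2-SVP in the gas phase of the 4-cyanophenyl member lies 1.1 kcal/mol below that of the methyl member.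

Now to the two transition states. The bond orders are of Wiberg's kind, in the IAO basis and the charges are IAO charges, at B3LYP-D3(BJ)/def2-SVP. With the group changed on C3, how far has C3-C8 come in each member? And how far has O1-C2 come, across the new ring? The two members are about the same in the share of its change in bond order that C3-C8 has made, the share of its change in bond order that O1-C2 has made, the charge on C3, the charge on C8 and the charge on C2, all at the transition state. On the position along the path, the transition state is early in both members. At the oxygen end, the charge on O1 at the transition state of the 4-cyanophenyl member, -0.30 e, is more positive than that at the transition state of the methyl member, -0.33 e.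

At the close of the step, the reaction energy in electronic energy between the separate, relaxed molecules of the two sides at ωB97M-V/def2-TZVP//B3LYP-D3(BJ)/def2-SVP in the gas phase for the methyl member, -48.3 kcal/mol, is higher than that for the 4-cyanophenyl member, -50.4 kcal/mol. For a second pair of barriers, the barrier in electronic energy above the separated molecules at B3LYP-D3(BJ)/def2-SVP in the gas phase for the methyl member, 8.0 kcal/mol, is higher than that for the 4-cyanophenyl member, 6.7 kcal/mol.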